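Question: for the rearrangement `C[C:3](=O)[C:9](=O)[C:7](C)=[CH2:5]>>C[C:3](=O)[C:7]1(C)[C:9](=O)[CH2:5]1`, how high is the barrier, and how long are the three forming and breaking bonds at the transition state? The convention for the answer is this: unless something else is named, an energy here is an electronic energy at B3LYP-D3/TZVP in the gas phase, and a barrier is counted from the reactant as the data set optimised it on its own. The saddle point and the energies, at B3LYP-D3/TZVP, come from the RGD1 data set, which assigned the saddle point to this reaction with a trained classifier and reports no path followed from it at a DFT level; ours, on the data set's geometries, are the bond orders and charges, at B3LYP-D3(BJ)/def2-SVP.

Solution. Read the reactant as drawn. C3 is the carbon of an acetyl group and is bonded to the neighbouring carbonyl carbon C9. C9 is bonded to the alkene carbon C7, which carries a methyl group and a double bond to the methylene carbon C5. In the product the acetyl carbon C3 sits on C7, and C7, C9 and C5 make up a three-membered ring in which C9 keeps its carbonyl oxygen.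

Setting the two drawings side by side gives the list of changes. C9-C5 forms and closes the small ring. C3-C7 forms, which puts the acetyl group on the ring carbon. C9-C3 breaks, so the two carbonyl carbons are no longer neighbours in the product. C7-C5 drops to a single bond. The bond between C9 and C7 is drawn single on both sides. The reacting atoms C3, C9, C7 and C5 form a ring of four atoms at the transition state.

What remains open cannot be read off the drawings. How long are the three bonds at the saddle point? How far has each of them changed there? How high does the saddle point lie, seen from either side?

On the geometry, the calculation gives C9-C5 at 1.63 Å and C3-C7 at 2.34 Å and C9-C3 at 1.88 Å at the transition state.

For the second question a definition is needed: by bond order is meant the Wiberg bond order in the IAO basis, by charge the IAO charge, at B3LYP-D3(BJ)/def2-SVP on the data set's geometries. With that measure the calculation finds that C9-C5 has made 72% of its change in bond order at the transition state, that C9-C3 has made 53% of its change in bond order, and that C3-C7 has made 21% of its change in bond order. For the former double bond it gives a bond order of 1.13 for C7-C5. On the average over the set, the three forming and breaking bonds have made 49% of their change in bond order on average, and the saddle point is central.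

Now the energies. For the forward direction the calculation gives an 81.9 kcal/mol barrier in electronic energy at B3LYP-D3/TZVP in the gas phase (above the reactant as the data set optimised it on its own). Between the two sides it gives a 20.0 kcal/mol reaction energy in electronic energy at B3LYP-D3/TZVP in the gas phase (between the molecules of the two sides, each as the data set optimised it on its own). For the way back from the cyclopropanone it gives a reverse barrier in electronic energy at B3LYP-D3/TZVP in the gas phase (above the product as the data set optimised it on its own) that comes to 61.9 kcal/mol.

Answer: a barrier of 81.9 kcal/mol in electronic energy at B3LYP-D3/TZVP in the gas phase (above the reactant as the data set optimised it on its own); C9-C5 at 1.63 Å and C3-C7 at 2.34 Å and C9-C3 at 1.88 Å at the transition state.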